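How far does the barrier of this step move between two kinds of calculation, and what should I allow for on a next step of its class?

Start with the groups on and next to the reacting atoms in the reaction as drawn: `CCC[C:6](=[C:4]=[O:3])[C:7](C)=[O:9].C[CH:10]=[O:8]>>CCC[C:6]1=[C:7](C)[O:9][C@H:10](C)[O:8][C:4]1=[O:3]`. As drawn, from left to right, this step is a [4+2] cycloaddition of an alpha-oxoketene with a carbonyl compound to a 1,3-dioxin-4-one. In the ketene, C4 is double-bonded to O3 and to C6. C6 carries a propyl group and the acetyl carbon C7, and C7 bears a methyl group and a double bond to O9. In acetaldehyde, C10 bears a methyl group and a hydrogen, with a double bond to O8.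

Two bonds form: O9-C10 joins the acetyl oxygen to the aldehyde carbon, and C4-O8 joins the ketene carbon to the aldehyde oxygen. C10-O8, O9-C7 and C6-C4 each drop to a single bond, and C7-C6 rises to a double bond. The new six-membered ring runs through C4, C6, C7, O9, C10 and O8. C10 now bears both ring oxygens, a methyl group and a hydrogen, and it is a stereocentre; C4 now bears O8 beside its carbonyl oxygen.

On geometries from B3LYP-D3(BJ)/def2-SVP throughout: electronic energies in the gas phase, with barriers from the separated molecules. This step's barrier reads 9.0 kcal/mol at B3LYP/def2-SVP and 3.5 kcal/mol at B3LYP-D3(BJ)/def2-SVP, a move by -5.5 kcal/mol. For that change the class's median is -5.8 kcal/mol over 86 steps computed alike; eight of ten lie between -7.5 kcal/mol and -4.6 kcal/mol; this step lies inside that span. The barrier at B3LYP/def2-SVP with the class's median added came within 1.7 kcal/mol of the barrier at B3LYP-D3(BJ)/def2-SVP in eight of ten or more of these steps: allow for as much on a next step of the class. This step itself: 9.0 kcal/mol at B3LYP/def2-SVP against 3.5 kcal/mol at B3LYP-D3(BJ)/def2-SVP, 5.5 kcal/mol apart; with the median added 3.2 kcal/mol, 0.3 kcal/mol apart: within the allowance. This step is one of the 86 steps counted.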